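Look at the board with me, everyone: `C[Si](C)(C)[N:3]=[N+:9]=[N-:1].C/[CH:6]=[CH:4]\OC(F)(F)F>>C[Si](C)(C)[N:3]1[N:9]=[N:1][C@H:6](C)[C@@H:4]1OC(F)(F)F`. The forecaster's first thought on seeing these structures: the oxygen on C4 would push electron density onto C6. Before we chase that thought, what exactly is drawn? As drawn, from left to right, this step is a 1,3-dipolar cycloaddition of an azide to an alkene. Partner A is `C[Si](C)(C)[N:3]=[N+:9]=[N-:1]`, which bears N1, N3 and N9, and partner B is `C/[CH:6]=[CH:4]\OC(F)(F)F`, which bears C4 and C6. Read the labels with care. N3 carries the trimethylsilyl group, C4 carries the trifluoromethoxy group, and C6 carries the methyl group. Two bonds form, N3-C4 and N1-C6, and they close a ring of five atoms.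

Now follow the forecaster. The forecaster reasoned that C6 would then be the nucleophilic carbon, though the trifluoromethyl group on the oxygen should blunt that donation. The forecaster thought that N1, the terminal nitrogen, would be the electrophilic end that best engages such a carbon. The forecaster argued that the silyl group on N3 would add a cost to N3-C4 next to the trifluoromethoxy group. How would you see that in the lengths? The forecaster expected N1-C6 to run ahead at the transition state and N3-C4 to stay the longer of the two. It guessed a length for each bond.

What about the height of the climb? The forecaster judged that this alkene would be only weakly activated by its oxygen and its methyl group. The forecaster assumed that the silyl group would matter little electronically. It guessed a single figure for the barrier from those points. And the look of the transition state? The forecaster pictured both forming bonds still long and the alkene only partly pyramidalised. It concluded that the transition state would be central. Take a moment with those expectations, and then turn with me to the calculation.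

The optimised structure at the saddle point has a single imaginary frequency of 470i cm-1. Take the bond next to the silyl group: the computed geometry has N3-C4 at 2.09 Å at the transition state. The forecast of 2.35 Å for N3-C4 proved 0.26 Å too long. For the other new bond, the saddle point shows N1-C6 at 2.10 Å. The forecast of 2.10 Å for N1-C6 proved exactly right, which counts as a hit. Where do those lengths end up? The ring in the product has N3-C4 at 1.43 Å at the product end of the path and N1-C6 at 1.48 Å.

By bond order is meant the Wiberg bond order in the IAO basis, by charge the IAO charge, at B3LYP-D3(BJ)/def2-SVP. How far have the two new bonds come, then? The saddle point carries an N3-C4 bond order of 0.37 at the transition state and an N1-C6 bond order of 0.39. In the azide chain and the alkene you find an N3-N9 bond order of 1.46, a C4-C6 bond order of 1.48 and an N9-N1 bond order of 2.06. N3-C4 stands at 36% of its change in bond order, and N1-C6 stands at 40% of its change in bond order. On average the two forming bonds stand at 38% of their change in bond order. The blind forecast that the transition state would be central does not hold: this is an early transition state. And the course of the path? Along the path the bonds change in one stage.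

Now the energies: unless something else is named, barriers are counted from the separated molecules and given in electronic energy, in the gas phase, at ωB97M-V/def2-TZVP//B3LYP-D3(BJ)/def2-SVP. Between the two sides of the drawing, the calculation places a reaction energy of -29.3 kcal/mol at ωB97M-V/def2-TZVP//B3LYP-D3(BJ)/def2-SVP in the gas phase, in electronic energy, between the separate, relaxed molecules of the two sides. Which orbital pair lies closest? The gap from the HOMO of partner B to the LUMO of partner A at B3LYP-D3(BJ)/def2-SVP, 7.0 eV, is smaller than the gap from the HOMO of partner A to the LUMO of partner B at B3LYP-D3(BJ)/def2-SVP, 7.3 eV. What does each partner pay for its saddle-point shape? The electronic distortion energy of partner B at B3LYP-D3(BJ)/def2-SVP in the gas phase, 11.3 kcal/mol, is smaller than that of partner A, 26.1 kcal/mol. And what do the two get back from each other? The answer is an electronic interaction energy of -20.6 kcal/mol between the two distorted partners at the transition state at B3LYP-D3(BJ)/def2-SVP in the gas phase. The 26.1 kcal/mol of electronic energy to distort partner A, the 11.3 kcal/mol of electronic energy to distort partner B and the electronic interaction energy of -20.6 kcal/mol between them add up to the barrier of 16.8 kcal/mol in electronic energy above the separated molecules at B3LYP-D3(BJ)/def2-SVP in the gas phase. How high is the climb at each level? The barrier in electronic energy above the separated molecules in the gas phase, always with the saddle point and the minima on both sides as optimised at B3LYP-D3(BJ)/def2-SVP, comes to 16.8 kcal/mol at B3LYP-D3(BJ)/def2-SVP, 24.4 kcal/mol at B3LYP/6-31G(d), 22.9 kcal/mol at B3LYP-D3(BJ)/def2-TZVP, 17.0 kcal/mol at PBE0-D3(BJ)/def2-SVP and 23.6 kcal/mol at ωB97M-V/def2-TZVP. The blind forecast of 20.0 kcal/mol for the barrier in electronic energy above the separated molecules at ωB97M-V/def2-TZVP//B3LYP-D3(BJ)/def2-SVP in the gas phase proved 3.6 kcal/mol too low.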